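Which groups sit on the reacting atoms? You can read that straight from the drawing: `FC(F)(F)c1ccc([C@H:5]([F:7])[CH2:4][SiH3:3])cc1>>[F:7][SiH3:3].FC(F)(F)c1ccc([CH:5]=[CH2:4])cc1`. The step drawn here, read from left to right, is a four-centre beta-elimination of a 2-substituted ethylsilane. Start on the left, where you have one molecule built on a two-carbon chain. C5 bears F7, one hydrogen and a benzene ring with a trifluoromethyl group para to the chain, and the drawing gives C5 a defined configuration. Its neighbour C4 is a methylene carbon, and it bears Si3, which has three hydrogens of its own. What stands on the right? You find two molecules there. One is fluorosilane, with Si3 bonded to F7 and its three hydrogens. The other is the styrene built on that same ring, with C4 as a terminal methylene and C5 holding one hydrogen and no configuration mark. Which bond is new? Si3-F7 forms, and F7 passes from C5 to Si3. Which bonds are gone? Si3-C4 breaks and C5-F7 breaks. C4-C5 rises to a double bond. Reaction energies are differences between the separate, relaxed molecules of the two sides; the comparison is of electronic energies in the gas phase; only the level of the energy changes: the geometries are those of B3LYP-D3(BJ)/def2-SVP. At M06-2X/def2-TZVP this step's reaction energy is -17.1 kcal/mol; at ωB97M-V/def2-TZVP it is -15.0 kcal/mol, a shift of +2.1 kcal/mol. Over 158 counted steps of this class, shifts run from +0.2 kcal/mol to +2.1 kcal/mol in eight cases of ten, with a median of +1.1 kcal/mol; among those counted, this step lies at the upper end of that span. On a further step of the class, its reaction energy at M06-2X/def2-TZVP plus 1.1 kcal/mol stands for the one at ωB97M-V/def2-TZVP, allowing 1.0 kcal/mol, that span's farthest reach from its median; such a margin covers the move from one level to the other and says nothing of the error left at the second. This step by the rule: -17.1 kcal/mol plus 1.1 kcal/mol comes to -16.0 kcal/mol; the calculation at ωB97M-V/def2-TZVP has -15.0 kcal/mol; the difference, 1.0 kcal/mol, is inside the margin.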